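`CCOC(=O)[C:7]1=[C:4](c2ccccc2)[O:6][C:1](=[O:9])[C:2]1=[O:10]>>CCOC(=O)[C:7]([C:4](c1ccccc1)=[O:6])=[C:2]=[O:10].[C-:1]#[O+:9]`

`c1ccc([C:4]2=[C:7](C3CCC3)[C:2](=[O:10])[C:1](=[O:9])[O:6]2)cc1>>[O+:9]#[C-:1].c1ccc([C:4](=[O:6])[C:7](C2CCC2)=[C:2]=[O:10])cc1`

The pair shown is made of two reactions of a single class: from left to right as drawn, a loss of carbon monoxide from a furan-2,3-dione to an alpha-oxoketene each time.

The ethoxycarbonyl member and the cyclobutyl member differ in one group, the one on C7: the ethoxycarbonyl member carries an ethoxycarbonyl group there, bound through its carbonyl carbon, and the cyclobutyl member carries a cyclobutyl group, bound through a ring carbon. On the left-hand side of each reaction stands one molecule, a five-membered ring of four carbon atoms and one oxygen atom. C1 and C2 are carbonyl carbons, bearing O9 and O10, and C4 and C7 share a double bond. On the right-hand side stand two molecules: carbon monoxide, made of C1 and O9, and an open-chain alpha-oxoketene that holds all the other atoms. Two ring bonds are gone, O6-C1 and C1-C2, and with them the ring. O6-C4 rises to a double bond, and so does C2-C7, while C7-C4 drops to a single bond. C1-O9, a double bond on the left-hand side, is a triple bond on the right-hand side, with a negative formal charge on C1 and a positive one on O9. The varied group sits directly on an atom whose bonds change, C7, on both sides. On the left-hand side, C7 is a ring atom next to C2 and C4. On the right-hand side, it is the ketene carbon between C2 and C4.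

Two reaction energies within 1.0 kcal/mol of each other are too close to call; otherwise the more negative one is named as the lower; the four numbers rest on the structures optimised in the gas phase; a reaction energy is, for both members, the difference between the separate, relaxed molecules of the two sides, left-hand side subtracted from right-hand side; only the medium changes; the reaction energies stay electronic and at B3LYP-D3(BJ)/def2-SVP. The reaction energies in the gas phase are 22.0 kcal/mol (the ethoxycarbonyl member) and 24.0 kcal/mol (the cyclobutyl member); the ethoxycarbonyl member's reaction energy is the lower of the two, by 2.0 kcal/mol. The ethoxycarbonyl member's reaction energy in a conductor-like polarizable continuum model of toluene amounts to 22.6 kcal/mol, the cyclobutyl member's to 24.8 kcal/mol: a difference of 2.2 kcal/mol, and the ethoxycarbonyl member lies lower. The difference, the cyclobutyl member's reaction energy less the ethoxycarbonyl member's, is what a formal exchange would cost or give: the cyclobutyl member's reaction forwards together with the ethoxycarbonyl member's backwards. Between the gas phase and the conductor-like model of toluene the shifts in reaction energy are +0.6 kcal/mol for the ethoxycarbonyl member, +0.8 kcal/mol for the cyclobutyl member; that takes the difference from +2.0 kcal/mol to +2.2 kcal/mol: a change of 0.2 kcal/mol. For 341 pairs from 235 reactions of the class, signs aside, the median is 0.9 kcal/mol for a reaction energy's shift and 0.2 kcal/mol for a difference's change, and 0.5 kcal/mol bounds the change in eight pairs out of ten; 196 pairs can be ranked in the gas phase, and in the conductor-like model of toluene the ranking is unchanged in 190, reversed in none and lost, as too close, in 6; that count includes this pair. If the pair is a new one of this class, the difference in the gas phase serves as the estimate in the conductor-like model of toluene, to within 0.5 kcal/mol eight times out of ten; in 190 of the 196 ranked pairs the lower member stays the same; one reaction energy alone shifts by 0.9 kcal/mol in the median, at least double the 0.2 kcal/mol of a difference; the 0.5 kcal/mol reflects how the differences scatter, not how accurate the continuum model is. This pair's own difference changes by 0.2 kcal/mol between the two settings, within the rule's 0.5 kcal/mol; the ranking is the same both times: the ethoxycarbonyl member lies lower in the gas phase and in the conductor-like model of toluene.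

How often such an estimate holds was counted on some computed cases of the class; for further cases it may hold less often.

The gas-phase reaction energies are better taken from ωB97M-V/def2-TZVP, which on the same geometries gives +12.2 kcal/mol for the ethoxycarbonyl member and +15.9 kcal/mol for the cyclobutyl member.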